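`COC[CH2:6][C:7][O:5]C`

C7 carries a methoxy group through O5, and its neighbour C6 carries a methoxymethyl group: `COC[CH2:6][C:7][O:5]C>>COC/[CH:6]=[CH:7]/[O:5]C`. The step drawn here, read from left to right, is a 1,2-shift of hydrogen in a singlet carbene. On the left stands an open-chain carbene, `C[O:5][C:7][CH2:6]COC`. Its carbene carbon is C7, which is bonded to two atoms, C6 and O5, and bears no hydrogen. C6 has four single bonds: one to C7, one to the carbon of the methoxymethyl group, and two to hydrogens, of which one is H6. On the right stands an open-chain enol ether with two methoxy groups, `C[O:5]/[CH:7]=[CH:6]/COC`. H6 leaves C6 and passes to C7. H6-C7 is the new bond on the product side, and H6-C6 is gone. C6-C7 rises to a double bond. In the product, C7 bears the former H6 and the methoxy group, while C6 bears one hydrogen and the methoxymethyl group. Each reaction energy is taken between the reactant and the product, each at its lowest located minimum; the geometries come from B3LYP-D3(BJ)/def2-SVP and stay the same at both levels; all energies are electronic energies in the gas phase. At B3LYP-D3(BJ)/def2-SVP this step's reaction energy is -49.6 kcal/mol; at B3LYP-D3(BJ)/def2-TZVP it is -49.0 kcal/mol: the reaction energy shifts by +0.6 kcal/mol. Within the class, over 117 counted steps, shifts run from +0.7 kcal/mol to +2.2 kcal/mol in eight cases of ten, with a median of +1.5 kcal/mol; this step, one of those counted, lies under that span. As to a further step of the class, the estimate of the reaction energy at B3LYP-D3(BJ)/def2-TZVP is the value at B3LYP-D3(BJ)/def2-SVP plus 1.5 kcal/mol; 0.8 kcal/mol is the margin, that span's farthest reach from its median; it is the shift's spread that the margin measures: how near either level comes to the true value is another matter. Applied to this step, the rule turns -49.6 kcal/mol into -48.1 kcal/mol (plus 1.5 kcal/mol), where B3LYP-D3(BJ)/def2-TZVP gives -49.0 kcal/mol; the difference, 0.9 kcal/mol, is outside the margin.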